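The forecaster thought of one hydrogen moving inside one molecule when it saw `C/[C:9]([CH3:3])=[C:1](\c1ncco1)[CH:6]=[O:8]>>C[C:9](=[CH2:3])/[C:1](c1ncco1)=[CH:6]\[OH:8]`. Let us walk along that drawing on the board. C3 is a methyl carbon on C9, and C9 carries a second methyl group. C9 is double-bonded to C1. C1 carries the oxazole ring and the aldehyde carbon C6, and C6 is double-bonded to O8. H3 leaves C3 and lands on O8: the H3-C3 bond breaks and the H3-O8 bond forms. Between those two atoms the drawing rearranges the chain. C3-C9 rises to a double bond, C9-C1 drops to a single bond, C1-C6 rises to a double bond and C6-O8 drops to a single bond. The oxazole ring and the second methyl group are drawn alike on both sides.

The step drawn here, read from left to right, is a [1,5] sigmatropic shift of hydrogen from a methyl group, cis to the carbonyl group, to the oxygen of an enone or enal, giving a dienol.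

What should this cost, and what should the top of the path look like? The forecaster mistook C3, which is allylic and γ to the carbonyl group, for an ordinary methyl group, and reasoned that a hydrogen on it would be reluctant to leave. It reasoned that the breaking bond would have to stretch a long way before the oxygen engaged. Although C3 is cis to the aldehyde and C1-C6 can turn to bring O8 close to it, the forecaster mistakenly argued that the hydrogen would have to pass between a carbon and an oxygen held apart by a rigid frame. It concluded that this passage would be costly. The forecaster judged that the dienol would be less stable than the conjugated aldehyde. From an uphill step the forecaster inferred a late transition state, one that would resemble the dienol. The carbon-hydrogen bond was expected to be stretched well out at that point, and the oxygen-hydrogen bond was expected to be short already.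

Now we leave the drawing and turn to the calculation. Before any energy goes on the board, we fix the convention: the level is B3LYP-D3(BJ)/def2-TZVP//B3LYP-D3(BJ)/def2-SVP in the gas phase and the energies are given in electronic energy, unless something else is named; a barrier is counted from the reactant at its lowest located minimum. For the bonds and atoms we will come to, bond orders are Wiberg bond orders in the IAO basis and charges are IAO charges, at B3LYP-D3(BJ)/def2-SVP.

How high is the climb? The calculation gives a barrier in electronic energy above the reactant at its lowest located minimum at B3LYP-D3(BJ)/def2-TZVP//B3LYP-D3(BJ)/def2-SVP in the gas phase that comes to 24.6 kcal/mol. The blind forecast of 38.0 kcal/mol for the barrier in electronic energy above the reactant at its lowest located minimum at B3LYP-D3(BJ)/def2-TZVP//B3LYP-D3(BJ)/def2-SVP in the gas phase was 13.4 kcal/mol too high. For the two sides of the step we also write down a reaction energy in electronic energy between the separate, relaxed molecules of the two sides at B3LYP-D3(BJ)/def2-TZVP//B3LYP-D3(BJ)/def2-SVP in the gas phase that comes to 5.6 kcal/mol.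

Let us look at the saddle point itself, the structure at the top of that climb. It has a single imaginary frequency of 1700i cm-1. We ask how the motion in that mode is shared out between the two bonds to the travelling hydrogen: of the stretching of the two forming and breaking bonds in the imaginary mode, H3-O8 makes up 54%.

Now the distances, one bond at a time. The bond to C3 begins with H3-C3 measuring 1.10 Å at the reactant end of the path. Then comes H3-C3 measuring 1.38 Å at the transition state. The forecast of 1.45 Å for H3-C3 was 0.07 Å too long, which counts as a hit. We cross to the oxygen side of the board. The reference there is H3-O8 measuring 0.98 Å at the product end of the path. Set against it we have H3-O8 measuring 1.26 Å at the transition state. The forecast of 1.22 Å for H3-O8 was 0.04 Å too short, which counts as a hit.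

What does the travelling hydrogen carry with it? We write each atom with its two values side by side. H3 has 0.16 e on H3 at the reactant end of the path and 0.27 e on H3 at the transition state. C3 has -0.39 e on C3 at the reactant end of the path and -0.45 e on C3 at the transition state. O8 has -0.40 e on O8 at the reactant end of the path and -0.41 e on O8 at the transition state.

Next we go around the chain with bond orders. The two bonds to the hydrogen show an H3-O8 bond order of 0.41 and an H3-C3 bond order of 0.44. Two bonds of the chain show a C3-C9 bond order of 1.39 and a C1-C6 bond order of 1.34. The remaining pair shows a C9-C1 bond order of 1.27 and a C6-O8 bond order of 1.46.

How far along does that put the two bonds to the hydrogen? H3-O8 stands at 50% of its change in bond order, and H3-C3 stands at 55% of its change in bond order. On average the two forming and breaking bonds stand at 52% of their change in bond order, and the calculation has a synchronicity of 0.95 at the transition state. H3-C3 and H3-O8 are about equally far along at the transition state. Along the whole way from aldehyde to dienol, the path runs in one stage.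

That leaves the position of the saddle point on the path. The blind forecast that the transition state would be late does not hold: the saddle point is central.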